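Which groups sit on the reacting atoms? The step is drawn as `c1ccc([C:8]2=[CH:1][CH:3]=[CH:5]C2)cc1.FC(F)[CH:4]=[O:9]>>FC(F)[C@H:4]1[C@@:8]2(c3ccccc3)C[C@H:5]([CH:3]=[CH:1]2)[O:9]1`. A phenyl group sits on C8, one end of the diene in the five-membered ring. C5, the other end, bears no such group. A difluoromethyl group sits on C4, the aldehyde carbon, and O9 is the aldehyde oxygen.

What kind of step is this, and which bonds must change? The step drawn here, read from left to right, is a hetero-Diels-Alder reaction of a diene with a heterodienophile. Two bonds form, C8-C4 and C5-O9. C1-C3 rises to a double bond. C8-C1 and C3-C5 each drop to a single bond, and so does C4-O9. At the transition state the reacting atoms form a ring of six atoms, and the arrangement is exo.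

What would one look for in these structures? From the structures one would expect the difluoromethyl group to pull electron density out of the carbonyl, and that should lower the barrier. The phenyl group on C8 should enrich the diene. Against this, C8 would become a quaternary carbon and would lose the conjugation of its phenyl group with the diene. The forecaster judged the barrier from these opposing effects. For the reaction energy, the forecaster reasoned that a strong carbonyl pi bond is traded for a carbon-carbon sigma bond and a carbon-oxygen sigma bond. The lost phenyl conjugation should trim the gain a little. The forecaster expected a clearly downhill step.

How high is the climb? As a convention, here the level is ωB97M-V/def2-TZVP//B3LYP-D3(BJ)/def2-SVP in the gas phase, energies are told in electronic energy and a barrier is measured from the separated molecules, save where something else is named. The calculation finds a 17.0 kcal/mol barrier above the separated molecules, in electronic energy at ωB97M-V/def2-TZVP//B3LYP-D3(BJ)/def2-SVP in the gas phase. The blind forecast of 21.0 kcal/mol for the barrier in electronic energy above the separated molecules at ωB97M-V/def2-TZVP//B3LYP-D3(BJ)/def2-SVP in the gas phase proved 4.0 kcal/mol too high.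

Where does the count start? The two partners can also meet in a complex. Starting from it, the saddle point shows a 21.1 kcal/mol barrier above the complex of the two partners, in electronic energy at ωB97M-V/def2-TZVP//B3LYP-D3(BJ)/def2-SVP in the gas phase. Counted from the complex of the two partners the barrier in electronic energy at B3LYP-D3(BJ)/def2-SVP in the gas phase is 7.7 kcal/mol higher than counted from the separated molecules. The depth of the complex is no sharp number here: in a double-zeta basis close partners borrow each other's basis functions, and that lowers both the complex and the transition state by a few kcal/mol against the separated molecules.

What does the method contribute, with the structures kept? Keeping the structures of the saddle point and of the minima on both sides as B3LYP-D3(BJ)/def2-SVP gave them, the barrier in electronic energy above the separated molecules in the gas phase is 12.4 kcal/mol at B3LYP-D3(BJ)/def2-SVP, 15.4 kcal/mol at M06-2X/6-311+G(d,p), 17.9 kcal/mol at M06-2X/def2-TZVP and 17.0 kcal/mol at ωB97M-V/def2-TZVP. Taken one at a time, with B3LYP-D3(BJ)/def2-SVP as the reference, M06-2X/6-311+G(d,p)//B3LYP-D3(BJ)/def2-SVP gives a barrier, counted from the separated molecules, that is 3.0 kcal/mol higher, in electronic energy in the gas phase. Likewise, with B3LYP-D3(BJ)/def2-SVP as the reference, M06-2X/def2-TZVP//B3LYP-D3(BJ)/def2-SVP gives a barrier, counted from the separated molecules, that is 5.5 kcal/mol higher, in electronic energy in the gas phase.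

What does a surrounding continuum do? The barrier, counted from the separated molecules, moves by 0.3 kcal/mol on the way from the gas phase into a conductor-like polarizable continuum model of acetonitrile, at B3LYP-D3(BJ)/def2-SVP, in electronic energy: the two values count as about the same. Next, the barrier, counted from the separated molecules, rises by 1.1 kcal/mol on the way from the gas phase into the SMD (solvation model based on density) continuum model of acetonitrile, at B3LYP-D3(BJ)/def2-SVP, in electronic energy. Turning to the other solvent, the barrier, counted from the separated molecules, moves by 0.2 kcal/mol on the way from the gas phase into a conductor-like polarizable continuum model of toluene, at B3LYP-D3(BJ)/def2-SVP, in electronic energy: the two values count as about the same. Finally, the barrier, counted from the separated molecules, rises by 1.4 kcal/mol on the way from the gas phase into the SMD (solvation model based on density) continuum model of toluene, at B3LYP-D3(BJ)/def2-SVP, in electronic energy.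

Where does the step lead? The path ends with a -11.0 kcal/mol reaction energy between the minima at the two ends of the path, in electronic energy at ωB97M-V/def2-TZVP//B3LYP-D3(BJ)/def2-SVP in the gas phase. The same path shows a -4.6 kcal/mol reaction energy between the minima at the two ends of the path, in electronic energy at B3LYP-D3(BJ)/def2-SVP in the gas phase. The two sides show a -15.1 kcal/mol reaction energy between the separate, relaxed molecules of the two sides, in electronic energy at ωB97M-V/def2-TZVP//B3LYP-D3(BJ)/def2-SVP in the gas phase. The blind forecast of -14.0 kcal/mol for the reaction energy in electronic energy between the separate, relaxed molecules of the two sides at ωB97M-V/def2-TZVP//B3LYP-D3(BJ)/def2-SVP in the gas phase proved 1.1 kcal/mol too high, which counts as a hit.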